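Let us begin with what you can read at the reacting atoms of this reaction: `CN(C)C(=O)c1ccccc1-[c:1]1[n:5][n:4][n:2](C)[n:6]1>>CN(C)C(=O)c1ccccc1[C:1]#[N+:6][N-:2]C.[N:5]#[N:4]`. As drawn, from left to right, this step is a loss of dinitrogen from a 2,5-disubstituted tetrazole to a nitrile imine. What does the reactant carry? Its five-membered ring holds one carbon, C1, and four nitrogens, and going round the ring from C1 you meet N5, N4, N2 and N6. C1 bears a benzene ring, and the neighbouring position on that benzene ring carries a dimethylamide group. N2 bears a methyl group. N4, N5 and N6 carry no substituent. Now look at the ring neighbours. C1 is bonded to N5 and N6, and N2 is bonded to N4 and N6, so N6 is the nitrogen that stands between the two substituted ring atoms, while N4 and N5 form the unsubstituted edge of the ring.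

Which bonds change? Two ring bonds break: C1-N5 and N2-N4. What do those two breaks leave? They cut the ring into two fragments. One fragment is the pair N4 and N5, which leaves as dinitrogen, `[N:5]#[N:4]`, with N4-N5 drawn as a triple bond. The other fragment is the open chain of C1, N6 and N2 in `C[N-:2][N+:6]#[C:1]c1ccccc1C(=O)N(C)C`. There C1-N6 is drawn as a triple bond, N6 bears a positive formal charge, and N2 bears a negative formal charge along with its methyl group. Barriers from the reactant at its lowest located minimum, in electronic energy, in the gas phase, on geometries optimised at B3LYP-D3(BJ)/def2-SVP. This step's barrier is 48.7 kcal/mol at M06-2X/def2-TZVP and 49.8 kcal/mol at ωB97M-V/def2-TZVP: it moves by +1.1 kcal/mol. That move has a median of +1.3 kcal/mol in its class (171 steps computed alike) and runs from +0.7 kcal/mol to +1.8 kcal/mol in eight of ten: this step lies inside that span. For a next step of this class computed alike: add the class's median to the barrier at M06-2X/def2-TZVP and allow for 0.6 kcal/mol: in eight of ten or more of these steps the sum lay that near the barrier at ωB97M-V/def2-TZVP. This step's own sum, 50.0 kcal/mol, misses its barrier at ωB97M-V/def2-TZVP by 0.2 kcal/mol: within the allowance; with nothing added the two barriers lie 1.1 kcal/mol apart; this step is itself among the 171 steps counted.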